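The reactant `COC(=O)[C:2]1=[C:6](CC#N)[CH2:1][N:3]=[N:8][CH2:9]1` is a six-membered ring. C2 carries the ester group and C6 carries the cyanomethyl group, and a double bond joins C2 to C6. C1 is a methylene carbon next to C6, and C9 is a methylene carbon next to C2. A nitrogen-nitrogen double bond joins N3 to N8, with N3 bonded to C1 and N8 bonded to C9. The step as drawn is `COC(=O)[C:2]1=[C:6](CC#N)[CH2:1][N:3]=[N:8][CH2:9]1>>COC(=O)[C:2]([C:6](CC#N)=[CH2:1])=[CH2:9].[N:3]#[N:8]`. The step drawn here, read from left to right, is a retro-Diels-Alder loss of dinitrogen from a 3,6-dihydropyridazine to a diene. Two bonds break, C1-N3 and C9-N8. As drawn, C1-C6 rises to a double bond, C2-C9 rises to a double bond, N3-N8 rises to a triple bond and C6-C2 drops to a single bond.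

From the structures one would expect a strong driving force, since the nitrogen-nitrogen triple bond should far outweigh the two carbon-nitrogen single bonds lost. The forecaster reasoned that the transition state would sit early as a result. The forecaster judged that the cyanomethyl group would matter little, since a saturated carbon would insulate it from the ring. It reasoned that stretching C1-N3 would place a terminus of an incipient allyl system on C2, where the ester group should delocalize it well. Stretching C9-N8 would put C2 at the centre of that system, where a conjugating group should help less. The forecaster concluded that C1-N3 would lengthen ahead of C9-N8. It expected both bonds to break in one event through a single transition state with no intermediate, a path of one stage. The forecaster expected this ring to give up dinitrogen much more easily than an all-carbon ring would, since the gas formed should be so stable. The forecaster judged the barrier in electronic energy from that comparison.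

For the energies along the path, the level is B3LYP-D3(BJ)/def2-SVP in the gas phase and the energies are given in electronic energy, unless something else is named; a barrier is counted from the minimum at the reactant end of the path. Bond orders are Wiberg bond orders in the IAO basis.

Where does the transition state lie? The transition state lies at 30% of the stretch of the path in which the bonds change. At that point, C1-N3 and C9-N8 are the bonds to look at: 30% into the stretch of the path in which the bonds change, the electronic energy at B3LYP-D3(BJ)/def2-SVP in the gas phase stands at 10.3 kcal/mol above the minimum at the reactant end of the path; C1-N3 is 1.93 Å long (bond order 0.52), C9-N8 is 1.73 Å long (0.65). In the calculation this climb comes out as a 13.0 kcal/mol barrier in electronic energy above the minimum at the reactant end of the path at ωB97M-V/def2-TZVP//B3LYP-D3(BJ)/def2-SVP in the gas phase. The path's own profile has a 10.3 kcal/mol barrier in electronic energy above the minimum at the reactant end of the path at B3LYP-D3(BJ)/def2-SVP in the gas phase. The blind forecast of 30.0 kcal/mol for the barrier in electronic energy above the minimum at the reactant end of the path at B3LYP-D3(BJ)/def2-SVP in the gas phase lies 19.7 kcal/mol over the calculated value.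

How far have the bonds come at the saddle point? The blind forecast that the transition state would be early holds: judged by how far the bond changes have come at the transition state, 39% on average (under 40% early, over 60% late), the transition state is early; the per cent of the stretch says where it lies on the way, which is another measure.

At what point of the stretch does each breaking bond reach the midpoint of its change? C1-N3 is half changed at 32% of the stretch of the path in which the bonds change, and C9-N8 is half changed at 41% of that stretch. The blind forecast that C1-N3 would change before C9-N8 along the path has the numbers leaning in its favour: they put C1-N3 ahead, though not by enough on every measure for a firm call. As for the form of the path, the forecast that the path would run in one stage holds: along the path the bonds change in one stage.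

Toward the close of the stretch, look again at C1-N3 and C9-N8: 96% into the stretch of the path in which the bonds change, the electronic energy at B3LYP-D3(BJ)/def2-SVP in the gas phase stands at 18.3 kcal/mol below the minimum at the reactant end of the path; C1-N3 is 2.54 Å long (bond order 0.05), C9-N8 is 2.45 Å long (0.06).

The point at 96% of that stretch is not the path's end: its energy stands 12.2 kcal/mol above the minimum at the product end of the path. The calculation gives a reaction energy of -30.5 kcal/mol in electronic energy between the minima at the two ends of the path at B3LYP-D3(BJ)/def2-SVP in the gas phase. On the same geometries the more reliable ωB97M-V/def2-TZVP gives this step a reaction energy of -36.7 kcal/mol.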